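In `COc1cccc([C:4]2=[CH:8][CH2:1][S:2](=O)(=O)[C@@H:9]2C)c1>>COc1cccc(/[C:4]([CH:8]=[CH2:1])=[CH:9]/C)c1.O=[S:2]=O`, the groups on the reacting atoms can be read directly from the drawing. S2 carries two oxo oxygens and is bonded to two ring carbons, C1 and C9. C1 is a methylene carbon, while C9 bears one hydrogen and a methyl group and is a stereocentre as drawn. C9 is bonded to C4, which carries a meta-methoxyphenyl group, and C1 is bonded to C8, which carries one hydrogen. C4 and C8 are joined by the double bond of the ring. Sulfur and four carbons make up this five-membered ring, a cyclic sulfone. The reactant and both products carry no formal charge as drawn.

Comparing the two sides of the reaction gives the bookkeeping. The sulfur atom leaves with both of its oxygens as sulfur dioxide, so C1-S2 breaks and C9-S2 breaks in the same step. No new bond forms. What stays behind is the open chain C1, C8, C4, C9, and its bonds are rewritten: C1-C8 rises to a double bond, C4-C9 rises to a double bond and C8-C4 drops to a single bond. The organic product is a conjugated diene, with the aryl group still on C4 and the methyl group still on C9. The stereocentre at C9 is gone, and an alkene geometry takes its place: across C4-C9 the methyl group stands trans to the aryl group. The remaining question is how high the barrier to this extrusion stands.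

Each number in a solvent rests on single points at the gas-phase geometries, in electronic energy at B3LYP-D3(BJ)/def2-SVP, and is set against the gas phase; the barrier is counted from the minimum at the reactant end of the path; up to 0.5 kcal/mol counts as about the same. For this extrusion the calculation gives a barrier of 23.7 kcal/mol in the gas phase. The saddle point connects the ring at one end of the path with the diene and sulfur dioxide at the other. With the conductor-like model, acetonitrile raises the barrier by 1.3 kcal/mol; toluene raises it by 0.8 kcal/mol. With SMD, acetonitrile raises the barrier by 1.4 kcal/mol; toluene raises it by 0.7 kcal/mol. The conductor-like model and SMD lie within 0.5 kcal/mol of each other in the barrier, for each solvent. By charge is meant the IAO charge. The labelled atoms are the sulfur and the four carbons of the drawn ring, where C1-S2 breaks, C9-S2 breaks, C1-C8 rises to a double bond, C4-C9 rises to a double bond and C8-C4 drops to a single bond. Signs aside, the labelled atoms bear 0.64 e less charge at the transition state than at the reactant end of the path. Of every 100 steps computed alike whose labelled atoms bear over 0.10 e less charge, signs aside, at the transition state, acetonitrile in the conductor-like model lowers the barrier in 31, leaves it about the same in 36 and raises it in 33: this step is one of the 33 with the higher barrier; in SMD acetonitrile raises this step's barrier. On the same geometries the more reliable ωB97M-V/def2-TZVP gives this step a gas-phase barrier of 37.9 kcal/mol.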